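Here is the step: `Cc1[nH]cnc1CC[C:2](c1nn(C)c2ccccc12)=[O:7].[IrH+:3]1<-2<-3<-4<-5(<-[c]6(C)[c]2(C)[c]5(C)[c]3(C)[c-]64C)<-[NH:4](CC[O:6]1)C>>Cc1[nH]cnc1CC[C@@H:2](c1nn(C)c2ccccc12)[OH:7].[Ir+:3]<-1<-2<-3<-45([N:4](C)CC[O:6]5)<-[c]5(C)[c]1([c]4([c]3(C)[c-]25C)C)C`. Start at the methyl on the imidazole ring, walk along the ethylene chain to the ketone carbon C2, which also holds a methylated indazole and carries O7, then hop to the other partner. There Ir3 holds H3, N4 holds H4 and a methyl group, and an ethylene chain ties N4 to O6, closing a ring through Ir3. Arrows in the drawing mark atoms through which ligands lend electrons to the metal, and arrows from neighbouring carbons stand together for one side-on hold. At the start Ir3 holds pentamethylcyclopentadienyl and an amino alkoxide. The whole is neutral, as the charges drawn on the metal and on its ring cancel. The step is a transfer of two hydrogens, one from iridium and one from nitrogen, to a carbonyl group. As the drawing has it, C2-H3 and O7-H4 form while Ir3-H3 and N4-H4 break. The energies and coordinates were produced by a neural network potential, OrbMol v2. At the start and at the end the two drawn molecules form one complex.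

The forecaster was given the structures, the type of step, the method and a remark on the start, and no number. The forecaster read H3 as a strongly donating hydride, with the electron-rich ring ligand and the alkoxide pushing density onto the metal, and took H4 as made acidic by coordination at N4. It pictured a concerted outer-sphere pair, H3 going to C2 while H4 went to O7, with the ketone never touching the metal. The start was taken to hold the carbonyl already by a hydrogen bond from H4 to O7, which kept capture out of the barrier. The heteroaromatic ring on C2 was seen to damp the carbonyl a little by conjugation, yet its contact with the methylated ring ligand was counted on to steady the saddle point and offset some crowding, and on that basis the forecaster settled on an easy step. The proton was thought to lag behind the hydride, leaving a hydride-led saddle point with C2-H3 still long and Ir3-H3 only a little stretched. For the energy, the forecaster weighed the carbonyl pi bond and the metal-hydride bond against stronger carbon-hydrogen and oxygen-hydrogen bonds, with a metal left short of electrons as the price, partly repaid by donation from N4 and O6 and by the new alcohol staying hydrogen-bonded, and it called the step a shade downhill.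

Now the saddle-point geometry, atom by atom. The hydride still bridges metal and carbon at the saddle point, nearer to carbon, while the proton is on the move. In the first minimum Ir3-H3 is 1.60 Å, at the transition state 1.94 Å, and N4-H4 is 1.02 Å in the first minimum and 1.14 Å in the transition structure. At the saddle point C2-H3 is 1.22 Å, in the second minimum 1.10 Å. O7-H4 is 0.98 Å in the second minimum. No length is given for O7-H4 at the saddle point, where the method is less sure. O7-C2 is 1.22 Å in the first minimum, 1.33 Å at the saddle point and 1.41 Å in the second minimum. At the saddle point Ir3-N4 is 2.10 Å; it is 2.16 Å in the first minimum and 1.96 Å in the second minimum. Ir3-O6 runs from 2.06 Å in the first minimum to 2.00 Å in the transition structure and to 1.97 Å in the second minimum. The angle Ir3-H3-C2 is 155° in the transition state, and the angle N4-H4-O7 measures 170° at the transition state. In the arrangement computed, the aromatic ring on C2 faces the ring ligand of Ir3. For C2-H3 at the saddle the forecast was 1.60 Å, 0.38 Å too long. The guess for Ir3-H3 at the transition state, 1.72 Å, was 0.22 Å too short.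

Last come the energies. OrbMol v2 was fitted to ωB97M-V/def2-TZVPD; a small network taught at that level on similar steps corrected the electronic energies. The electronic energies include no zero-point energy, and a hydrogen moves in this step. The zero is the starting minimum, with gas-phase electronic energy. The step costs a barrier of 19.0 kcal/mol. The barrier starts from one arrangement and conformer of the partners, and a lower one may exist. The end lies 2.9 kcal/mol above the start, and that leaves a barrier that comes to 16.1 kcal/mol for the way back. For the barrier the forecast was 9.0 kcal/mol, 10.0 kcal/mol too low. The guess for end minus start, -2.0 kcal/mol, was 4.9 kcal/mol too low. The remaining steps of the cycle were not computed.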